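What changes in the step `Fc1ccccc1[C:4]#[N+:1][S-:3].c1csc([CH:5]=[CH2:9])n1>>Fc1ccccc1[C:4]1=[N:1][S:3][C@H:5](c2nccs2)[CH2:9]1`, and what barrier does the calculation give for it?

In `Fc1ccccc1[C:4]#[N+:1][S-:3]` an ortho-fluorophenyl ring stands on C4, with the fluorine on the ring carbon next to the one that bears C4. C4 carries no hydrogen and has a triple bond to N1. N1 bears a formal positive charge and carries S3, a terminal sulfur with a formal negative charge. In `c1csc([CH:5]=[CH2:9])n1` the double bond runs between C5 and C9. C9 is a methylene end with two hydrogens. C5 bears one hydrogen and the thiazole ring, joined through the ring carbon that stands between the ring's sulfur and its nitrogen. The step drawn here, read from left to right, is a 1,3-dipolar cycloaddition of a nitrile sulfide to an alkene.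

Two bonds form. C4-C9 forms between the nitrile carbon and the methylene end of the alkene. S3-C5 forms between the sulfur and the alkene carbon that bears the thiazole ring. C9-C5 drops to a single bond. The product `Fc1ccccc1[C:4]1=[N:1][S:3][C@H:5](c2nccs2)[CH2:9]1` holds a new five-membered ring, with nitrogen and sulfur as neighbours in it, and it carries no formal charge. C4 now bears the fluorophenyl ring, C9 and a double bond to N1. S3 now has two neighbours, N1 and C5. C5 now bears S3, C9, one hydrogen and the thiazole ring, and it is drawn as a stereocentre with one configuration.

Both barriers are electronic energies in the gas phase, counted from the separated molecules, on geometries from B3LYP-D3(BJ)/def2-SVP. This step's barrier is 2.5 kcal/mol at B3LYP-D3(BJ)/def2-SVP and 4.9 kcal/mol at B3LYP-D3(BJ)/def2-TZVP: it moves by +2.4 kcal/mol. That move has a median of +3.0 kcal/mol in its class (462 steps computed alike) and runs from +2.2 kcal/mol to +4.2 kcal/mol in eight of ten: this step lies inside that span. Add the class's median to a barrier at B3LYP-D3(BJ)/def2-SVP: in eight of ten or more of these steps the sum lay within 1.2 kcal/mol of the barrier at B3LYP-D3(BJ)/def2-TZVP; on a next step of the class allow for as much. For this step too the sum came within the allowance: 5.5 kcal/mol, 0.6 kcal/mol from its barrier at B3LYP-D3(BJ)/def2-TZVP; without the median added the miss is 2.4 kcal/mol; this step is one of the 462 steps counted.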